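The bonds to make and break carry their labels in the drawn reaction: `[BH3-:8][NH3+:4].FC(F)(F)[C:5](c1ccccc1Cl)=[O:3]>>[BH2:8][NH2:4].FC(F)(F)[C@@H:5](c1ccccc1Cl)[OH:3]`. The step drawn here, read from left to right, is a transfer of two hydrogens from an amine borane to a carbonyl group. Two bonds form, H4-O3 and H8-C5, and two break, H4-N4 and B8-H8. C5-O3 drops to a single bond. Six atoms take part in all: B8, N4, H4, H8, C5 and O3.

The amine borane `[BH3-:8][NH3+:4]` has two heavy atoms, B8 and N4, joined by a single bond. B8 bears three hydrogens, H8 among them, and is drawn with a formal negative charge. N4 bears three hydrogens, H4 among them, and is drawn with a formal positive charge. The ketone `[O:3]=[C:5](c1ccccc1Cl)C(F)(F)F` has its carbonyl carbon C5 double-bonded to O3. Beyond O3, C5 carries two groups: a trifluoromethyl group and a benzene ring. That six-membered ring bears a chlorine on the ring carbon next to the one attached to C5. One hydrogen leaves each end of the amine borane: H8 goes from boron to carbon, H4 from nitrogen to oxygen.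

On the carbonyl side the product is the alcohol `[OH:3][C@H:5](c1ccccc1Cl)C(F)(F)F`. C5 now bears the former H8 and keeps both its groups, O3 is a hydroxyl oxygen holding the former H4, and C5 is drawn as a stereocentre with one configuration. On the other side stands `[BH2:8][NH2:4]`. B8 and N4 now bear two hydrogens each, both are drawn uncharged, and B8-N4 is drawn as a single bond on this side too.

On geometries from B3LYP-D3(BJ)/def2-SVP throughout: electronic energies in the gas phase, with barriers from the complex of the two partners. From the separated molecules this step's barrier at B3LYP/def2-SVP reads 1.0 kcal/mol; they first bind to a complex 7.2 kcal/mol below them, and from that complex the barriers here are counted. Keep basis-set superposition in mind: with a double-zeta basis, partners that sit close use each other's basis functions, so the complex and the saddle point both come out a few kcal/mol too low relative to the separated molecules. From B3LYP/def2-SVP to B3LYP-D3(BJ)/def2-SVP this step's barrier goes from 8.2 kcal/mol to 6.6 kcal/mol: by -1.6 kcal/mol. That move has a median of -1.3 kcal/mol in its class (155 steps computed alike) and runs from -2.3 kcal/mol to -0.7 kcal/mol in eight of ten: this step lies inside that span. For a next step of this class computed alike: add the class's median to the barrier at B3LYP/def2-SVP and allow for 1.0 kcal/mol: in eight of ten or more of these steps the sum lay that near the barrier at B3LYP-D3(BJ)/def2-SVP. For this step too the sum came within the allowance: 6.9 kcal/mol, 0.3 kcal/mol from its barrier at B3LYP-D3(BJ)/def2-SVP; taken as it is, the barrier at B3LYP/def2-SVP misses that at B3LYP-D3(BJ)/def2-SVP by 1.6 kcal/mol; this step is one of the 155 steps counted.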